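`C/[N+:4]([CH2-:2])=[CH:1]\[C:9](C)=O.Cl[C:8]#[CH:7]>>C[N:4]1[CH2:2][C:8](Cl)=[CH:7][C@@H:1]1[C:9](C)=O`

`C/[N+:4]([CH2-:2])=[CH:1]\c1ccccc1.Cl[C:8]#[CH:7]>>C[N:4]1[CH2:2][C:8](Cl)=[CH:7][C@@H:1]1c1ccccc1`

The two reactions shown share their class: either one, taken from left to right as drawn, is a 1,3-dipolar cycloaddition of an azomethine ylide to an alkyne.

Common to the acetyl member and the phenyl member is the partner on the left-hand side, chloroethyne, with C8 bearing the chlorine and C7 bearing a hydrogen. Common as well is the frame of the azomethine ylide, in which N4 carries a methyl group, a formal positive charge and a double bond to C1, and C2 is a methylene end with a formal negative charge. On the right-hand side of each member stands one molecule without formal charges, built on a five-membered ring of N4, C2, C8, C7 and C1. This ring holds two bonds that the left-hand side lacks: C1-C7 and C2-C8. The triple bond C7-C8 of the left-hand side is a double bond on the right-hand side, and the double bond C1-N4 is a single bond there. The one group that is changed stands on C1: an acetyl group, attached through its carbonyl carbon C9, in the acetyl member, and a phenyl group in the phenyl member. On each side of the reaction this group is bound directly to an atom whose bonds change, and on the right-hand side that atom is the ring carbon between N4 and C7.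

One definition serves both members: right-hand side less left-hand side, taken between the separate, relaxed molecules of the two sides; reactants and products keep the structures optimised at B3LYP-D3(BJ)/def2-SVP, at whichever level their energy is computed; the reaction energies compared are electronic ones, for the gas phase; two reaction energies within 1.0 kcal/mol of each other are too close to call; otherwise the more negative one is named as the lower.

The acetyl member's reaction energy at B3LYP/def2-SVP amounts to -71.2 kcal/mol, the phenyl member's to -84.7 kcal/mol: the phenyl member is lower in reaction energy by 13.5 kcal/mol.

Taken at B3LYP-D3(BJ)/def2-SVP, the reaction energy is -77.9 kcal/mol in the acetyl member's case and -91.2 kcal/mol in the phenyl member's: the phenyl member is lower in reaction energy by 13.3 kcal/mol.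

The phenyl member's reaction energy less the acetyl member's equals the energy of an exchange on paper, in which the phenyl member's reaction runs forwards and the acetyl member's backwards.

On going from B3LYP/def2-SVP to B3LYP-D3(BJ)/def2-SVP the reaction energy of the acetyl member shifts by -6.7 kcal/mol, the one of the phenyl member by -6.5 kcal/mol; the difference was -13.5 kcal/mol and becomes -13.3 kcal/mol: a change of 0.2 kcal/mol.

For this class the count runs over 876 pairs, which draw on 582 reactions: signs aside, the median is 7.5 kcal/mol for a reaction energy's shift and 0.6 kcal/mol for a difference's change, and 1.2 kcal/mol bounds the change in eight pairs out of ten; a lower member is named at B3LYP/def2-SVP in 784 pairs; at B3LYP-D3(BJ)/def2-SVP that member stays lower in 755, gives way in none, and the call is too close in 29; the pairs counted for the class include this pair.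

For one more pair from the class, the difference at B3LYP/def2-SVP is kept as the estimate at B3LYP-D3(BJ)/def2-SVP, with 1.2 kcal/mol either way covering eight cases out of ten; the ranking is kept in 755 of 784 ranked pairs; single reaction energies are shifted at least twice as much, 7.5 kcal/mol against 0.6 kcal/mol in the median; what is measured is the change of level, not the error of either level.

This pair: a change of 0.2 kcal/mol in the difference, within the 1.2 kcal/mol that covers eight pairs in ten; and the phenyl member keeps the lower reaction energy from B3LYP/def2-SVP to B3LYP-D3(BJ)/def2-SVP.

How often such an estimate holds was counted on some computed cases of the class; for further cases it may hold less often.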